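Which groups sit on or next to the reacting atoms? In the hydrogen member, `O=[C:10]1[C@H:6]2[CH:1]=[CH:9][C@@H:4]([O:8]1)[CH:11]=[CH:3]2>>O=[C:10]=[O:8].[cH:6]1[cH:1][cH:9][cH:4][cH:11][cH:3]1`, C3 carries a hydrogen. The six ring carbons stay bonded to one another and end as benzene, while C10 and O8 leave as carbon dioxide. C6-C10 and C4-O8 are the two bonds that break.

The dimethoxyboryl member differs at that one position: `COB(OC)[C:3]1=[CH:11][C@@H:4]2[CH:9]=[CH:1][C@H:6]1[C:10](=O)[O:8]2`. Here boron is bonded to C3, and C3 is doubly bonded to C11. C3 loses no bond of its own. It is bonded directly to C6, an atom that gives up its bond to C10. C4 stands two bonds from C3, by way of C11. The group therefore sits next to one reacting atom and one atom further from the other. The product of this member is `COB(OC)c1ccccc1`.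

What might such a group do? The forecaster reasoned that the empty orbital on boron would conjugate with the double bond at C3 and then with the growing ring. It reasoned that a delocalized transition state should give boron more electron density than the isolated alkene of the reactant could. The forecaster argued that the group should also take up electron density released as C6-C10 loosens. The forecaster expected the dimethoxyboryl member to have the lower barrier and guessed a size for the gap.

Unless something else is named, barriers are counted from the reactant at its lowest located minimum and given in electronic energy, in the gas phase, at ωB97M-V/def2-TZVP//B3LYP-D3(BJ)/def2-SVP. The blind forecast that the dimethoxyboryl member would have the lower barrier does not hold: the barrier in electronic energy above the reactant at its lowest located minimum at ωB97M-V/def2-TZVP//B3LYP-D3(BJ)/def2-SVP in the gas phase for the hydrogen member, 18.7 kcal/mol, is lower than that for the dimethoxyboryl member, 20.5 kcal/mol. Now the size of the gap: the blind forecast of 1.5 kcal/mol for the gap by which the dimethoxyboryl member would lie below the other, both barriers taken in electronic energy above the reactant at its lowest located minimum at ωB97M-V/def2-TZVP//B3LYP-D3(BJ)/def2-SVP in the gas phase, came out 3.3 kcal/mol too large. Set side by side, the barrier in electronic energy above the reactant at its lowest located minimum at ωB97M-V/def2-TZVP//B3LYP-D3(BJ)/def2-SVP in the gas phase of the dimethoxyboryl member lies 1.8 kcal/mol above that of the hydrogen member.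

How far has each breaking bond come? Bond orders are Wiberg bond orders in the IAO basis and charges are IAO charges, at B3LYP-D3(BJ)/def2-SVP. C4-O8 is further along than C6-C10 at the transition state of the dimethoxyboryl member, and at the transition state of the hydrogen member, C6-C10 is less advanced than C4-O8.

What do the other measures at the saddle point show? The two members are about the same in the mean share of their change in bond order that the two breaking bonds have made, the charge on C6, the charge on C4, the charge on O8, the charge on C10 and the synchronicity, all at the transition state. Along the path, the transition state is early in both members.

Where does the step end? The reaction energy in electronic energy between the separate, relaxed molecules of the two sides at ωB97M-V/def2-TZVP//B3LYP-D3(BJ)/def2-SVP in the gas phase for the dimethoxyboryl member, -41.6 kcal/mol, is higher than that for the hydrogen member, -45.4 kcal/mol.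

One question remains: how do the two barriers stand at the level used for the geometries? The barrier in electronic energy above the reactant at its lowest located minimum at B3LYP-D3(BJ)/def2-SVP in the gas phase for the hydrogen member, 13.9 kcal/mol, is lower than that for the dimethoxyboryl member, 15.8 kcal/mol.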